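`C/[N+:6]([O-:5])=[CH:9]/c1ccccc1Cl.c1coc([C:2]#[CH:7])c1`

Bonds to make: C9-C7 and O5-C2, in `C/[N+:6]([O-:5])=[CH:9]/c1ccccc1Cl.c1coc([C:2]#[CH:7])c1>>C[N:6]1[O:5][C:2](c2ccco2)=[CH:7][C@H:9]1c1ccccc1Cl`. Bonds to break outright: none as drawn. C9-N6 drops to a single bond and C7-C2 drops to a double bond.

Notes on the left side. N6 carries a methyl group, O5 and the double bond to C9, with the plus charge on N6 and the minus charge on O5. C9 carries one hydrogen and the chlorophenyl ring, whose chlorine is on the ring carbon next to the one bonded to C9. C9 and O5 are the two ends of the three-atom chain C9, N6, O5. In the other partner, C2 and C7 are the two alkyne carbons: C2 is bonded to the furan ring, at the ring carbon next to the furan oxygen, and C7 is the terminal carbon with its hydrogen.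

Now the right side. The pairing as drawn puts O5 on C2, the carbon with the furan ring, and C9 on C7, the carbon with the hydrogen. The new ring has five atoms: N6, O5, C2, C7 and C9. Both formal charges are gone from the drawing. C9 keeps its hydrogen and is a stereocentre in the product as drawn. C7 keeps its hydrogen too, and C2 keeps the furan ring.

As drawn, from left to right, this step is a 1,3-dipolar cycloaddition of a nitrone to an alkyne.

Conventions for everything below: unless something else is named, barriers are counted from the complex of the two partners and given in electronic energy, in the gas phase, at B3LYP-D3(BJ)/def2-SVP. Also, bond orders are Wiberg bond orders in the IAO basis.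

How far apart are C9 and C7, and O5 and C2, at a point on the climb? The point at 26% of the stretch of the path in which the bonds change has an electronic energy at B3LYP-D3(BJ)/def2-SVP in the gas phase of 18.3 kcal/mol above the complex of the two partners, with 2.30 Å for C9-C7 (bond order 0.20), 2.32 Å for O5-C2 (0.15).

Where does the transition state lie? The transition state is reached at 39% of the stretch of the path in which the bonds change.

How high is that saddle point? The calculation gives a barrier that comes to 20.4 kcal/mol above the complex of the two partners, in electronic energy at B3LYP-D3(BJ)/def2-SVP in the gas phase, next to a barrier that comes to 22.1 kcal/mol above the complex of the two partners, in electronic energy at ωB97M-V/def2-TZVP//B3LYP-D3(BJ)/def2-SVP in the gas phase.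

Is that saddle point early or late? Early or late is judged here by the bond orders: on average the two forming bonds have come 32% of their way at the transition state (early under 40%, late over 60%), which makes it early; the place on the way, in per cent of the stretch, is a second measure. Along the path the bonds change in one stage.

And what do C9-C7 and O5-C2 look like close to the far edge of the stretch? The point at 96% of the stretch of the path in which the bonds change has an electronic energy at B3LYP-D3(BJ)/def2-SVP in the gas phase of 21.1 kcal/mol below the complex of the two partners, with 1.55 Å for C9-C7 (bond order 0.95), 1.50 Å for O5-C2 (0.93).

At 96% of that stretch the path is not yet at its end: the energy there lies 12.9 kcal/mol above the minimum at the product end of the path. In the calculation the step has a reaction energy of -34.0 kcal/mol between the minima at the two ends of the path, in electronic energy at B3LYP-D3(BJ)/def2-SVP in the gas phase.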